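The structure `O=[C:3]([O:6]C1C2(OC(C=1c1c(cc(cc1C)C)C)=O)CCCC2)[C:4]([N:1]([c:7]1ccccc1)[CH3:2])=[O:5]` begins at a mesityl ring, which sits on an alkene carbon of a butenolide whose ring oxygen is bonded to a spiro carbon shared with a cyclopentane. The other alkene carbon carries O6, and O6-C3 leads to an ester carbonyl. C3 is bonded to C4, the amide carbonyl carbon bearing O5, and the moving part is C4-N1. The motion is a rotation around the bond from carbon to nitrogen of an N-aryl amide. N1 carries the methyl C2 and the phenyl C7. Structures and energies are those of a neural network potential named OrbMol v2.

The forecaster had the drawing, the kind of step and a note on the starting form, and no number. It placed the methyl C2 beside O5 and the phenyl C7 on the side of C3 at the start, the usual arrangement of anilides with a methyl on nitrogen, which keeps the oxygen's lone pairs away from the ring's electron cloud, and it therefore took the start to be the lower form. In the end form, with the phenyl beside O5 and the methyl facing the ester carbonyl, it judged that a skew between the two carbonyls would relieve much of the crowding and keep the penalty modest. It reasoned that the ring drew part of the nitrogen lone pair away from the amide link, which weakened the double-bond character of C4-N1 and lowered the barrier. The electron-poor neighbour at C3 pulled the other way, yet it also destabilised C4 and crowded the planar start, and the forecaster let these effects offset each other, placing the twisted saddle point, pyramidal at nitrogen, somewhat below that of a simple dialkyl amide. With resonance lost there, it expected C4-N1 to stretch almost to a single bond between a trigonal carbon and a pyramidal nitrogen.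

Gas-phase electronic energy is meant, measured from the starting minimum. The computation shows a saddle point 18.3 kcal/mol above the start. The barrier comes from one starting conformer. The guess for the barrier, 14.0 kcal/mol, proved 4.3 kcal/mol too low. Counted from the start, the final form is 6.0 kcal/mol higher. The guess of 2.0 kcal/mol for end minus start was 4.0 kcal/mol too low. The path also holds a barrier of 12.3 kcal/mol for the way back. OrbMol v2 aims to copy ωB97M-V in def2-TZVPD.

C2 and C7 trade places: C2 is on the side of O5 in the form it leaves, C7 in the form it reaches. At the saddle point C2 and C7 straddle the carbonyl plane and lean toward O5. The torsion O5-C4-N1-C2 reads 73° in the transition state, against about 5° in the form it leaves and about 175° in the form it reaches. At the saddle point the dihedral angle O5-C4-N1-C7 comes to -71°; it is about -175° in the form it leaves and about -10° in the form it reaches. C4-N1 runs from 1.35 Å in the form it leaves to 1.42 Å at the saddle point and to 1.35 Å in the form it reaches. For the axis at the transition state the forecast came to 1.44 Å, 0.02 Å too long. The total of the bond angles around N1 is 360° in the form it leaves, about 350° at the saddle and 360° in the form it reaches. C4-O5 is 1.22 Å in the form it leaves, 1.19 Å at the saddle and 1.21 Å in the form it reaches. A turn about C3-C4 comes with the motion. At the transition state the twist about C3-C4 (zero when flat) comes to about 15°; it is about 65° in the form it leaves and about 35° in the form it reaches. N1-C7 turns as well on the way. Only one of the two paths over the top was followed.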